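`C[NH:2][CH2:1][OH:5].N=[C:10]=[NH:9]`

Which bonds have to be made and broken, at C1, O5, C10 and N9 and at the hydrogens H1 and H5, is read from the reaction as drawn, `C[NH:2][CH2:1][OH:5].N=[C:10]=[NH:9]>>C[NH:2][CH:1]=[O:5].[H]/N=[CH:10]\[NH2:9]`. A class here gathers steps in which the same bonds change; in this step a carbon-hydrogen bond forms, a hydrogen-nitrogen bond forms, a carbon-hydrogen bond breaks, a hydrogen-oxygen bond breaks, a carbon-oxygen single bond becomes a double bond and a carbon-nitrogen double bond becomes a single bond; its fellow members are steps that start from two molecules, from a public data set, recomputed here. In the steps of one class the same bonds change and the same ones share an atom; the members have at most 8 non-hydrogen atoms. One molecule, `C[NH:2][CH2:1][OH:5]`, has a carbon, C1, that carries H1, another hydrogen, the hydroxyl oxygen O5 and the nitrogen N2. H5 sits on O5, and N2 bears a methyl group and one hydrogen. The partner, `N=[C:10]=[NH:9]`, is the parent carbodiimide: its central carbon C10 has double bonds to N9 and to the other nitrogen, and each nitrogen carries one hydrogen. C1-H1 breaks and C10-H1 forms, which passes H1 from carbon to carbon. O5-H5 breaks and N9-H5 forms, which passes H5 from oxygen to nitrogen. C1-O5 rises to a double bond, and N9-C10 drops to a single bond. At the saddle point six of the seven named atoms, C1, H1, C10, N9, H5 and O5, form a ring, and N2 lies outside it. The products are the formamide `C[NH:2][CH:1]=[O:5]`, with its new carbonyl group at C1, and formamidine, `[H]/N=[CH:10]\[NH2:9]`, in which C10 now bears the former H1 and N9 bears the former H5 beside its own hydrogen. Geometries from B3LYP-D3(BJ)/def2-SVP; on them electronic energies in the gas phase, barriers from the separated molecules. 28.3 kcal/mol at B3LYP/def2-SVP, 24.3 kcal/mol at B3LYP-D3(BJ)/def2-SVP: this step's barrier moves by -4.0 kcal/mol between the two. That move has a median of -4.7 kcal/mol in its class (31 steps computed alike) and runs from -5.7 kcal/mol to -3.8 kcal/mol in eight of ten: this step lies inside that span. What carries over to a next step computed alike is the barrier at B3LYP/def2-SVP plus the class's median, with an allowance of 1.0 kcal/mol, as an estimate of the barrier at B3LYP-D3(BJ)/def2-SVP: it held in eight of ten or more of these steps. With nothing added this step's barriers at B3LYP/def2-SVP and at B3LYP-D3(BJ)/def2-SVP lie 4.0 kcal/mol apart; adding the median gives 23.6 kcal/mol and leaves 0.7 kcal/mol: within the allowance. The 31 steps counted include this step.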